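The reactant `CO[C@@:8]1(C[Si](C)(C)C)[CH:3]=[CH:4][C:2]1=O` is a four-membered ring holding a ketone. Its carbonyl carbon C2 is bonded to C4 and to C8. C8 is the ring carbon with no hydrogen: it carries a methoxy group and a trimethylsilylmethyl group, beside its ring bonds to C2 and C3. C3 and C4 each carry one hydrogen and are joined by the ring double bond.

Two products can be drawn from this one ring, and the same bonds change on the way to each. C2-C8 breaks, C2-C4 rises to a double bond, C3-C8 rises to a double bond, and C4-C3 drops to a single bond. C2 keeps its oxygen, so it ends as the carbon of a ketene, and C8 ends as one alkene carbon beside C3. The paths take their names from the new alkene: `CO/C(=C/C=C=O)C[Si](C)(C)C` on the E-alkene path and `CO/C(=C\C=C=O)C[Si](C)(C)C` on the Z-alkene path.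

From the structures alone, one would expect both paths to pass through the same kind of electrocyclic ring opening. The forecaster reasoned that the two would differ only in which group on C8 would rotate outward. It reasoned that the methoxy group would rotate outward on the E-alkene path and that the Z-alkene path would reverse the roles. An inward oxygen lone pair would be forced into repulsive overlap with the filled orbital of the breaking bond. Outward rotation would let the same lone pair stabilise the developing vacant orbital. The trimethylsilylmethyl group was thought to be a weaker donor with a much weaker preference for the outward position. The forecaster reasoned that the nearly linear ketene arm would leave that group room on the inside. The forecaster expected that the preference of the methoxy group would decide the matter and that the E-alkene path would have the lower barrier by a clear margin.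

What follows is electronic energy at ωB97M-V/def2-TZVP on geometries from B3LYP-D3(BJ)/def2-SVP in the gas phase wherever nothing else is named, with each barrier counted from the reactant at its lowest located minimum. The blind forecast that the E-alkene path would have the lower barrier holds: the barrier in electronic energy above the reactant at its lowest located minimum at ωB97M-V/def2-TZVP//B3LYP-D3(BJ)/def2-SVP in the gas phase on the E-alkene path, 27.8 kcal/mol, is lower than that on the Z-alkene path, 34.7 kcal/mol. As for the size of the separation, the blind forecast of 5.0 kcal/mol for the gap by which the E-alkene path would lie below the other, both barriers taken in electronic energy above the reactant at its lowest located minimum at ωB97M-V/def2-TZVP//B3LYP-D3(BJ)/def2-SVP in the gas phase, came out 1.9 kcal/mol too small, which counts as a hit.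

The transition states come next, with attention on the one bond that breaks on both paths. By bond order is meant the Wiberg bond order in the IAO basis, at B3LYP-D3(BJ)/def2-SVP. The transition state is central in both paths. The optimised structure on the E-alkene path has C2-C8 measuring 2.10 Å at the E-alkene transition state, and the one on the Z-alkene path has C2-C8 measuring 2.13 Å at the Z-alkene transition state.

In the calculation, the barrier in electronic energy above the reactant at its lowest located minimum at ωB97M-V/def2-TZVP//B3LYP-D3(BJ)/def2-SVP in the gas phase of the E-alkene path lies 6.9 kcal/mol below that of the Z-alkene path. The E-alkene path is favoured over the Z-alkene path, of the paths computed.

The two sides of the reaction can be compared as well: the ring on one side, and on the other the alkene that each path forms. The reaction energy in electronic energy between the separate, relaxed molecules of the two sides at ωB97M-V/def2-TZVP//B3LYP-D3(BJ)/def2-SVP in the gas phase on the Z-alkene path, -6.4 kcal/mol, and that on the E-alkene path, -6.7 kcal/mol, are about the same.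

The same comparison of the transition states can be repeated with the energies of the method that supplied the geometries. The barrier in electronic energy above the reactant at its lowest located minimum at B3LYP-D3(BJ)/def2-SVP in the gas phase on the E-alkene path, 24.4 kcal/mol, is lower than that on the Z-alkene path, 29.7 kcal/mol.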